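`O=[C:7]1[CH2:8][C@@:3](c2cccc(Cl)c2)(C(F)(F)F)[O:2]1`

On the reacting atoms of the drawn reactant, C3 carries a trifluoromethyl group and a meta-chlorophenyl group, C8 carries two hydrogens and C7 carries a carbonyl oxygen: `O=[C:7]1[CH2:8][C@@:3](c2cccc(Cl)c2)(C(F)(F)F)[O:2]1>>O=[C:7]=[O:2].FC(F)(F)[C:3](c1cccc(Cl)c1)=[CH2:8]`. The step drawn here, read from left to right, is a loss of carbon dioxide from a beta-lactone ([2+2] cycloreversion to an alkene). The reactant `O=[C:7]1[CH2:8][C@@:3](c2cccc(Cl)c2)(C(F)(F)F)[O:2]1` is one molecule with a four-membered ring of three carbons and one oxygen. Its ring runs from O2 through C7 and C8 to C3, and C3 closes back on O2. C3 is a quaternary carbon and a stereocentre, marked as such in the drawing. C7 is the ester carbon, and O2 is the ring oxygen of that ester, joined by single bonds to C3 and to C7. C8 is the methylene carbon of the ring. Two bonds break: C8-C7 and C3-O2. These two bonds share no atom, so the ring opens into two fragments of two ring atoms each. No new pair of atoms is bonded on the product side. C8-C3 rises to a double bond, and O2-C7 rises to a double bond. The fragment of C7 and O2, with the unlabelled oxygen, is carbon dioxide `O=[C:7]=[O:2]`, in which C7 has a double bond to each oxygen. The fragment of C3 and C8 is the alkene `[CH2:8]=[C:3](c1cccc(Cl)c1)C(F)(F)F`, with C8 as its methylene end and the trifluoromethyl and meta-chlorophenyl groups on C3. The stereocentre mark at C3 is gone on the product side, where C3 is an alkene carbon. Both reaction energies are taken between the separate, relaxed molecules of the two sides, the reactant side's energy being taken off the product side's; in this class one molecule becomes two; a single level serves throughout, B3LYP-D3(BJ)/def2-SVP in the gas phase, for geometries and harmonic frequencies too; each species counts as an ideal gas at 1 atm, 298.15 K. This step's reaction energy is -10.3 kcal/mol in electronic energy and -23.4 kcal/mol in free energy: a correction of -13.1 kcal/mol. By itself the entropy term is -11.7 kcal/mol: each of the two products has translation and rotation of its own, where the one reactant had a single share; the rest of the correction, -1.4 kcal/mol, is zero-point energy and thermal enthalpy. Over all 8,144 computed steps in which one molecule becomes two, whatever their class, none larger than 24 non-hydrogen atoms, the median of the corrections is -15.1 kcal/mol and four in five fall between -17.1 kcal/mol and -13.3 kcal/mol; so a step of no known class is estimated by its electronic reaction energy less 15.1 kcal/mol, with 2.0 kcal/mol as the margin. The margin is too narrow for some kinds of splitting, though, which take off about 18 kcal/mol. In this class by itself 172 steps are counted: a median correction of -13.4 kcal/mol, with four in five from -14.3 kcal/mol to -13.1 kcal/mol; this step lies at the upper end of that range. The finer rule puts the reaction energy in free energy of a further step of the class at its electronic reaction energy less 13.4 kcal/mol, margin 0.9 kcal/mol (how far that range reaches from its median); such a margin covers the correction alone and says nothing of how accurate either reaction energy is. On this step the coarser rule gives -25.4 kcal/mol against -23.4 kcal/mol computed: 2.0 kcal/mol apart, inside the coarser rule's margin of 2.0 kcal/mol. With the class known, -10.3 kcal/mol less 13.4 kcal/mol comes to -23.7 kcal/mol, which leaves 0.3 kcal/mol to the computed -23.4 kcal/mol, inside the class's margin of 0.9 kcal/mol; the nearer estimate is the class's.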